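In `C[Si](C)(C)[N:1]=[N+:9]=[N-:6].C[C:7](C=O)=[CH2:5]>>C[Si](C)(C)[N:1]1[N:9]=[N:6][C@:7](C)(C=O)[CH2:5]1`, a trimethylsilyl group sits on N1, an end atom of the azide, and a methyl group and an aldehyde group sit on C7 of the alkene, whose other carbon, C5, is a methylene end with two hydrogens. The step drawn here, read from left to right, is a 1,3-dipolar cycloaddition of an azide to an alkene. The azide, `C[Si](C)(C)[N:1]=[N+:9]=[N-:6]`, is a chain of three nitrogens, N1, N9 and N6, with a formal plus charge on N9 and a formal minus charge on N6. The alkene, `[CH2:5]=[C:7](C)C=O`, is an aldehyde with its C5-C7 double bond joined directly to the carbonyl carbon. Two bonds form. N1-C5 joins the silylated nitrogen to the methylene end, and N6-C7 joins the other end nitrogen to the carbon that bears the methyl and aldehyde groups. C5-C7 drops to a single bond, and N1-N9 drops to a single bond as well. The product, `C[C@@:7]1(C=O)[CH2:5][N:1]([Si](C)(C)C)[N:9]=[N:6]1`, is a five-membered ring with no formal charges, a double bond between N9 and N6, and C7 as a stereocentre. The barriers told here are electronic energies, all at B3LYP-D3(BJ)/def2-SVP; every structure stays as optimised in the gas phase; a solvent model changes the energy alone; the zero of every barrier is the separated molecules. This step has a barrier of 14.6 kcal/mol in the gas phase and one of 15.5 kcal/mol in a conductor-like polarizable continuum model of toluene, a shift of +0.9 kcal/mol with the change of medium. Across the 759 steps counted in this class, the shift of the barrier has +0.9 kcal/mol as its median and +0.4 kcal/mol to +1.6 kcal/mol as the span of eight in ten; this step, itself counted, lies within that span. When a further step of the class is taken up, the estimate of the barrier in the conductor-like model of toluene is the value in the gas phase plus 0.9 kcal/mol, the margin being 0.7 kcal/mol, the span's greatest distance from the median; such a margin leaves the continuum model's own error aside; at 0.7 kcal/mol the margin is over half of the median's 0.9 kcal/mol: the rule says which way the barrier shifts rather than how far. Put to this step, the rule gives 14.6 kcal/mol plus 0.9 kcal/mol, or 15.5 kcal/mol: to the tenth the barrier computed in the conductor-like model of toluene; the barrier in the gas phase, left as it is, lies 0.9 kcal/mol from the value computed in the conductor-like model of toluene.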